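The question is which bonds change when acetaldehyde oxime meets an amino alcohol, and what the barrier of this step says for a further step of its class. In `C/[CH:6]=[N:9]/O.[OH:1][CH:5]([NH2:2])[CH3:4]>>[O:1]=[CH:5][NH2:2].C[CH:6]([NH:9]O)[CH3:4]`, carbon C5 of the amino alcohol bears the hydroxyl oxygen O1 with its hydrogen H1, the amino nitrogen N2, the methyl carbon C4 and one hydrogen, while the oxime carbon C6, with a methyl group and one hydrogen of its own, is doubly bonded to N9, which bears a hydroxyl group. This step is classed by the bonds that change in it: a carbon-carbon bond forms, a hydrogen-nitrogen bond forms, a carbon-carbon bond breaks, a hydrogen-oxygen bond breaks, a carbon-oxygen single bond becomes a double bond and a carbon-nitrogen double bond becomes a single bond; the other members are steps that start from two molecules, taken from a public data set and computed anew, that share this pattern. The class takes in which changing bonds share an atom and leaves out all else in a structure; in size the members go up to 10 non-hydrogen atoms. C5-C4 breaks and C4-C6 forms: the methyl carbon C4, bonded to C5 in the amino alcohol, is bonded to C6 in the product. The O1-H1 bond breaks and H1-N9 forms: the hydrogen of the hydroxyl group on C5 ends on the oxime nitrogen. C5-O1 rises to a double bond, and C6-N9 drops to a single bond. At the saddle point the six atoms C4, C5, O1, H1, N9 and C6 form a ring, and N2 lies outside it. One product is formamide, `[NH2:2][CH:5]=[O:1]`, in which C5 bears O1 as a carbonyl oxygen, N2 and one hydrogen. The other is a hydroxylamine with an isopropyl group on nitrogen, `C[CH:6]([CH3:4])[NH:9]O`, in which C6 bears two methyl groups, one of them C4, and N9 bears the former H1 as well as its hydroxyl group. In this class two molecules meet at the saddle point; its barriers here are measured from the separated molecules, at B3LYP-D3(BJ)/def2-SVP, on that level's own geometries and harmonic frequencies, each gas ideal at 1 atm, 298.15 K. From electronic to Gibbs free energy a barrier adds three changes: zero-point energy, thermal enthalpy, and entropy times minus the temperature. This step has an electronic barrier of 54.7 kcal/mol; in free energy it stands at 67.0 kcal/mol: a correction of +12.3 kcal/mol. Taken alone the entropy term amounts to +13.4 kcal/mol; joining two freely moving molecules into one unit at the saddle point trades translation and rotation for vibration. 129 steps counted for the class: a median correction of +11.1 kcal/mol, four in five between +9.9 kcal/mol and +12.4 kcal/mol; this step's correction lies inside that range. To estimate a further step of this class, add 11.1 kcal/mol to its electronic barrier and expect to be within 1.3 kcal/mol, as for at least four in five counted steps. Here: 65.8 kcal/mol by the sum, 67.0 kcal/mol by the calculation: 1.2 kcal/mol apart, inside the margin. This step's electronic barrier is better taken from ωB97M-V/def2-TZVP, which on the same geometries gives 66.3 kcal/mol.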